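`CC(C)C/[C:9]([CH3:5])=[CH:6]/[CH:8]=[O:7]>>CC(C)C[C:9](=[CH2:5])/[CH:6]=[CH:8]\[OH:7]`

`COc1cccc(/[C:9]([CH3:5])=[CH:6]/[CH:8]=[O:7])c1>>COc1cccc([C:9](=[CH2:5])/[CH:6]=[CH:8]\[OH:7])c1`

Read from left to right, both reactions drawn here are of one class: each is a [1,5] sigmatropic shift of hydrogen from a methyl group, cis to the carbonyl group, to the oxygen of an enone or enal, giving a dienol.

A single group separates the two structures: the substituent on C9, which is isobutyl in the isobutyl member and 3-methoxyphenyl in the 3-methoxyphenyl member. The rest of each reactant is one enal skeleton: the aldehyde carbon C8 carries O7 and is bonded to C6, C6 is double-bonded to C9, and C9 also carries the methyl carbon C5. In the isobutyl member the group is attached through its methylene carbon; in the 3-methoxyphenyl member it is attached through a ring carbon, with the methoxy group meta to that carbon. In both reactions the H5-C5 bond breaks and the H5-O7 bond forms. C5-C9 rises to a double bond, C6-C8 rises to a double bond, C9-C6 drops to a single bond and C8-O7 drops to a single bond. The varied group sits on C9, an atom that keeps its three neighbours while two of its bonds change order; one of those neighbours is C5, the atom that gives up H5. Each product is a dienol: C5 is a terminal methylene on C9, and O7 carries the former H5 as a hydroxyl group on C8.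

Every barrier below is computed at B3LYP-D3(BJ)/def2-SVP in the gas phase; no structure is optimised anew for the other kind of energy: geometries and harmonic frequencies are those of B3LYP-D3(BJ)/def2-SVP; gaps of 1.0 kcal/mol or less are left uncalled; the two barriers have one kind of zero: the reactant at its lowest located minimum; to get the zero-point-corrected energy, the harmonic vibrations' zero-point energy is added to the electronic energy.

In electronic energy the calculation gives 27.5 kcal/mol for the isobutyl member and 26.5 kcal/mol for the 3-methoxyphenyl member; with 1.0 kcal/mol between the two, the barriers are too close to call.

For the isobutyl member the barrier in the zero-point-corrected energy is 25.0 kcal/mol, for the 3-methoxyphenyl member it is 23.9 kcal/mol, a gap of 1.1 kcal/mol with the 3-methoxyphenyl member as the lower.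

The barriers move by -2.5 kcal/mol for the isobutyl member and by -2.6 kcal/mol for the 3-methoxyphenyl member between electronic energy and the zero-point-corrected energy: the gap (the 3-methoxyphenyl member's barrier less the isobutyl member's) goes from -1.0 kcal/mol to -1.1 kcal/mol and so moves by 0.1 kcal/mol.

For the 75 pairs counted in this class, which 67 reactions make up, a gap moves by 0.1 kcal/mol in the median where a barrier moves by 2.6 kcal/mol (sizes alone), and by 0.1 kcal/mol or less in eight pairs of ten; the order that is called in electronic energy, in 28 pairs, stands in the zero-point-corrected energy in 27, is turned round in none and is too close to call in 1; this pair is one of those counted.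

When a further pair of the class is taken up, what the gap is in electronic energy serves as the estimate in the zero-point-corrected energy, and 0.1 kcal/mol is what eight of ten keep within; against a gap's 0.1 kcal/mol, a barrier's own median move is 2.6 kcal/mol: twice as much or more; what is counted is how the change of the kind of energy carries through a pair, not the error of the harmonic treatment.

This pair's gap moves by 0.1 kcal/mol, within the 0.1 kcal/mol that eight of ten keep; the order of the two is too close to call in electronic energy and called in the zero-point-corrected energy, with the 3-methoxyphenyl member the lower.

How often such an estimate holds was counted on some computed cases of the class; for further cases it may hold less often.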